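`CO[C-:7]([CH:8]=[CH2:5])[N+:4]#[C:3]C>>CO[C:7]1=[CH:8][CH2:5][C:3](C)=[N:4]1`

`C[C:3]#[N+:4][C-:7](F)[CH:8]=[CH2:5]>>C[C:3]1=[N:4][C:7](F)=[CH:8][CH2:5]1`

The two reactions drawn here belong to one class: read from left to right, each is a 1,5-electrocyclisation of a C-vinyl nitrile ylide.

The methoxy member and the fluoro member share one skeleton: a chain that runs from the vinyl end C5 through C8 and C7 to N4 and on to C3, which carries a methyl group. C7 is the negative carbon, and N4 is the positive nitrogen, triple-bonded to C3. In both reactions one new bond forms, C3-C5, joining the two ends of that chain, and no bond breaks. C7-C8 rises to a double bond, C8-C5 drops to a single bond, and C3-N4 drops from a triple to a double bond. The one change between the members is the group on C7: methoxy in the methoxy member, fluorine in the fluoro member. C7 is neither end of the new bond; it stands two bonds from C3 by way of N4 and two bonds from C5 by way of C8. Each product is a five-membered ring with one nitrogen and two ring double bonds, and it keeps both the methyl group and the group that varies.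

Each structure is optimised at B3LYP-D3(BJ)/def2-SVP, and the harmonic frequencies are computed on it at the same level; for either member a barrier is the height above the reactant at its lowest located minimum; gaps of 1.0 kcal/mol or less are left uncalled; the numbers compared are barriers at B3LYP-D3(BJ)/def2-SVP in the gas phase; for the free energies every molecule counts as an ideal gas at 1 atm and 298.15 K.

In electronic energy, the methoxy member has a barrier of 10.1 kcal/mol and the fluoro member one of 11.6 kcal/mol, a gap of 1.5 kcal/mol with the methoxy member as the lower.

In free energy the barrier is 11.1 kcal/mol for the methoxy member and 12.5 kcal/mol for the fluoro member; between the two lies a gap of 1.4 kcal/mol, the methoxy member being the lower.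

The methoxy member's barrier moves by +1.0 kcal/mol from electronic energy to free energy, the fluoro member's by +0.9 kcal/mol; the fluoro member's barrier less the methoxy member's makes a gap of +1.5 kcal/mol before the change and of +1.4 kcal/mol after, a move of 0.1 kcal/mol.

Across 121 counted pairs of 108 reactions in this class, by size, the median move is 0.8 kcal/mol for a barrier and 0.4 kcal/mol for a gap, and eight gaps of ten move by 1.1 kcal/mol or less; taken over the 58 pairs whose gap is called in electronic energy: the same order in free energy in 43, the other order in 1, too close to call in 14; this pair is one of those counted.

Turning to a further pair of the class, the estimate of the gap in free energy is the gap in electronic energy, to within 1.1 kcal/mol in eight cases of ten; the barriers themselves move at least twice as far: 0.8 kcal/mol in the median against 0.4 kcal/mol; the 1.1 kcal/mol comes from the spread of the gaps' moves and says nothing of the error of the harmonic treatment.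

For this pair the gap's move is 0.1 kcal/mol: within the 1.1 kcal/mol that covers eight cases of ten; and the order stands: the lower barrier is the methoxy member's in electronic energy and in free energy.

How often such an estimate holds was counted on some computed cases of the class; for further cases it may hold less often.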